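`C/[CH:3]=[N+:6](/C)[O-:5].FC[C:1]#[CH:4]>>C[C@@H:3]1[N:6](C)[O:5][C:1](CF)=[CH:4]1`

`C/[CH:3]=[N+:6](/C)[O-:5].CCOC[C:1]#[CH:4]>>CCOC[C:1]1=[CH:4][C@@H:3](C)[N:6](C)[O:5]1`

The two reactions drawn here belong to one class: read from left to right, each is a 1,3-dipolar cycloaddition of a nitrone to an alkyne.

One group is all that separates the fluoro member from the ethoxy member: the alkyne of the fluoro member carries a fluorine on its methylene carbon, and the alkyne of the ethoxy member carries an ethoxy group on that same carbon. The nitrone is identical in both: C3 carries one methyl group and a hydrogen and is double-bonded to N6, N6 carries the other methyl group and a formal positive charge, and O5 carries a formal negative charge. Each alkyne is terminal: C4 carries a hydrogen, and C1 carries the methylene carbon. In both reactions two bonds form, C3-C4 and O5-C1, and no bond breaks outright. C3-N6 drops to a single bond, and the C4-C1 triple bond ends up as a double bond. The changed group sits on no reacting atom: the methylene carbon stands between it and C1, an atom that gains a bond. Each product is a neutral five-membered ring of C3, N6, O5, C1 and C4, with a double bond between C1 and C4. The methyl groups stay on C3 and N6, and the methylene carbon on C1 keeps its fluorine or its ethoxy group.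

A barrier means, for both members, the height above the separated molecules; the barriers are given in electronic energy, in the gas phase; both levels use one set of geometries, optimised at B3LYP-D3(BJ)/def2-SVP; a gap is called only where it is larger than 1.0 kcal/mol.

At B3LYP-D3(BJ)/def2-SVP one finds a barrier of 5.8 kcal/mol for the fluoro member and of 8.1 kcal/mol for the ethoxy member, a gap of 2.3 kcal/mol with the fluoro member as the lower.

The fluoro member's barrier stands at 10.7 kcal/mol and the ethoxy member's at 13.2 kcal/mol at B3LYP-D3(BJ)/def2-TZVP; the gap is 2.5 kcal/mol, and the lower barrier is the fluoro member's.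

The barriers move by +4.9 kcal/mol for the fluoro member and by +5.1 kcal/mol for the ethoxy member between B3LYP-D3(BJ)/def2-SVP and B3LYP-D3(BJ)/def2-TZVP; taken as the ethoxy member's barrier less the fluoro member's, the gap is +2.3 kcal/mol at B3LYP-D3(BJ)/def2-SVP and +2.5 kcal/mol at B3LYP-D3(BJ)/def2-TZVP, a move of 0.2 kcal/mol.

Among 266 counted pairs that 274 reactions of the class form, by size, the median move is 4.9 kcal/mol for a barrier and 0.4 kcal/mol for a gap, and eight gaps of ten move by 0.8 kcal/mol or less; 183 of the pairs have a gap that is called at B3LYP-D3(BJ)/def2-SVP: at B3LYP-D3(BJ)/def2-TZVP the order is kept in 165 of these, turned round in none and too close to call in 18; this pair is among those counted.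

Where a further pair of the class comes in, the gap at B3LYP-D3(BJ)/def2-TZVP is usually found within 0.8 kcal/mol of the gap at B3LYP-D3(BJ)/def2-SVP; the barriers themselves move at least twice as far: 4.9 kcal/mol in the median against 0.4 kcal/mol; the 0.8 kcal/mol comes from the spread of the gaps' moves and says nothing of the error of either level.

For this pair the gap's move is 0.2 kcal/mol: within the 0.8 kcal/mol that covers eight cases of ten; the fluoro member has the lower barrier at B3LYP-D3(BJ)/def2-SVP and at B3LYP-D3(BJ)/def2-TZVP alike: the order holds.

How often such an estimate holds was counted on some computed cases of the class; for further cases it may hold less often.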